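In `[O:8]=[CH2:2].N[CH2:1][NH:6]O>>[OH:8][CH3:2].N/[CH:1]=[N:6]\O`, C2-H1 and O8-H6 have to be made, and H1-C1 and H6-N6 have to be broken. The bonds that change in this step: a carbon-hydrogen bond forms, a hydrogen-oxygen bond forms, a carbon-hydrogen bond breaks, a hydrogen-nitrogen bond breaks, a carbon-nitrogen single bond becomes a double bond and a carbon-oxygen double bond becomes a single bond; the members of its class, steps that start from two molecules, drawn from a public data set and recomputed here, share this pattern. The class takes in which changing bonds share an atom and leaves out all else in a structure; in size the members go up to 9 non-hydrogen atoms.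

What are the two molecules? One is formaldehyde, `[CH2:2]=[O:8]`, whose carbon C2 carries two hydrogens and a double bond to O8. The other is `N[CH2:1][NH:6]O`, an open chain in which C1 stands between an amino group and N6.

Where do the transferred hydrogens start and end? C1 bears the amino group, H1 and one further hydrogen, and N6 bears a hydroxyl group and H6. C1 and N6 are bonded to each other, so H1 and H6 sit on neighbouring atoms. H1 passes from C1 to C2, and H6 passes from N6 to O8.

How are the reacting atoms connected? At the saddle point they form a ring of six atoms, running C1, H1, C2, O8, H6, N6 and back to C1. Only hydrogens pass between the two molecules, and no bond forms between their heavier atoms.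

What is new in the products? C2-O8 drops to a single bond in methanol, `[CH3:2][OH:8]`, which has three hydrogens on C2 and the former H6 on O8. C1-N6 rises to a double bond in `N/[CH:1]=[N:6]\O`, where C1 now bears one hydrogen beside the amino group and N6 bears the hydroxyl group alone.

Counted from the separated molecules: electronic energies, gas phase, geometries from B3LYP-D3(BJ)/def2-SVP throughout.

Between B3LYP-D3(BJ)/def2-SVP and ωB97M-V/def2-TZVP this step's barrier moves by +10.7 kcal/mol: from 18.5 kcal/mol to 29.2 kcal/mol. That move has a median of +9.7 kcal/mol in its class (47 steps computed alike) and runs from +8.6 kcal/mol to +10.5 kcal/mol in eight of ten: this step lies over the upper end of that span.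

The barrier at ωB97M-V/def2-TZVP of a next step computed alike is estimated by its barrier at B3LYP-D3(BJ)/def2-SVP with the class's median added, give or take 1.1 kcal/mol: of the steps counted, eight of ten or more bear that out. This step's own barriers, 18.5 kcal/mol at B3LYP-D3(BJ)/def2-SVP and 29.2 kcal/mol at ωB97M-V/def2-TZVP, differ by 10.7 kcal/mol; the class's median added gives a sum of 28.2 kcal/mol, 1.0 kcal/mol away: within the allowance; that allowance is the span's longer side from the median: a step can lie beyond the end nearer the median and within the allowance. The 47 steps counted include this step.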